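Here is the reaction as drawn, and I want you to read it with me: `CCOC(=O)/[C:7](=[CH:6]\COC[CH:3]=[CH2:9])[CH:5]=[CH2:1]>>CCOC(=O)[C:7]1=[CH:5][CH2:1][CH2:9][C@H:3]2COC[C@@H:6]21`. Start with the groups on the reacting atoms. C7 carries the ethyl ester group, and it is doubly bonded to C6. Next to C7 stands C5, which carries one hydrogen and is doubly bonded to C1, a methylene end. C6 carries one hydrogen and a chain: a methylene group, an ether oxygen, a second methylene group, and then C3. C3 carries one hydrogen and is doubly bonded to C9, the other methylene end. So this one molecule holds all the reacting atoms: the four carbons C1, C5, C7 and C6 in an unbroken chain, and the pair C3 and C9 at the far end of the tether, three atoms away from C6.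

Now read off the bonds. Two bonds form, C6-C3 and C1-C9. C7-C5 rises to a double bond. C6-C7 drops to a single bond, C5-C1 drops to a single bond, and C3-C9 drops to a single bond.

Turn to the drawn product. It holds a six-membered carbon ring with the ester group on it, and that ring shares one bond with a five-membered ring containing the ether oxygen. The shared bond is C6-C3, and the ester group stays on C7, now at the new double bond to C5.

As drawn, from left to right, this step is an intramolecular Diels-Alder reaction.

You need two conventions before you walk the path. Unless something else is named, an energy here is an electronic energy at B3LYP-D3(BJ)/def2-SVP in the gas phase and a barrier is counted from the minimum at the reactant end of the path. The bond orders are of Wiberg's kind, in the IAO basis and the charges are IAO charges.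

Begin with the atom pairs of the two new bonds, C6 with C3 and C1 with C9. At 1% of the stretch of the path in which the bonds change, the electronic energy at B3LYP-D3(BJ)/def2-SVP in the gas phase is 7.9 kcal/mol above the minimum at the reactant end of the path, with C6-C3 at 2.60 Å (bond order 0.06), C1-C9 at 2.93 Å (0.05).

Where does the transition state lie? The transition state is reached at 48% of the stretch of the path in which the bonds change. How far have the bond changes come there? Judged by how far the bond changes have come at the transition state, 34% on average (under 40% early, over 60% late), the transition state is early; the per cent of the stretch says where it lies on the way, which is another measure. At the saddle point the ring fusion is trans.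

How high is that saddle point? The calculation finds a 16.0 kcal/mol barrier above the minimum at the reactant end of the path, in electronic energy at B3LYP-D3(BJ)/def2-SVP in the gas phase. Beside it stands a 21.2 kcal/mol barrier above the minimum at the reactant end of the path, in electronic energy at ωB97M-V/def2-TZVP//B3LYP-D3(BJ)/def2-SVP in the gas phase. Along the path the bonds change in one stage.

What do C6-C3 and C1-C9 look like beyond the saddle point? At 74% of the stretch of the path in which the bonds change, the electronic energy at B3LYP-D3(BJ)/def2-SVP in the gas phase is 1.2 kcal/mol above the minimum at the reactant end of the path, with C6-C3 at 1.85 Å (bond order 0.76), C1-C9 at 2.04 Å (0.75). From the point at 74% of that stretch the energy has 42.6 kcal/mol yet to fall to the minimum at the product end of the path. The calculation gives a reaction energy that comes to -41.4 kcal/mol between the minima at the two ends of the path, in electronic energy at B3LYP-D3(BJ)/def2-SVP in the gas phase.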